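What has to be known about these two reactions before any number means something? Begin with what stays the same in both: the diene `C=CC=C` meets an aldehyde group that stands on a methylene carbon. For the 3-furyl member the step is drawn as `[CH2:1]=[CH:9][CH:2]=[CH2:8].c1cc(C[CH:7]=[O:6])co1>>c1cc(C[C@@H:7]2[CH2:1][CH:9]=[CH:2][CH2:8][O:6]2)co1`, and for the 4-pyridyl member as `[CH2:1]=[CH:9][CH:2]=[CH2:8].c1cc(C[CH:7]=[O:6])ccn1>>c1cc(C[C@@H:7]2[CH2:1][CH:9]=[CH:2][CH2:8][O:6]2)ccn1`. The labels can be read straight off these drawings. C1 bonds to the aldehyde carbon C7, and C8 at the far end of the diene bonds to the oxygen O6. C9-C2 rises to a double bond, and C1-C9, C2-C8 and C7-O6 drop to single bonds. A six-membered ring closes.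

One thing differs. The aldehyde `[O:6]=[CH:7]Cc1ccoc1` carries the 3-furyl group on its methylene carbon, and the aldehyde `[O:6]=[CH:7]Cc1ccncc1` carries the 4-pyridyl group there. That methylene carbon is the neighbour of C7 and gains no bond itself. The varied group therefore sits on no atom that gains a bond, but on one next to such an atom.

Does a change placed there reach the barrier at all? Does it reach the two new bonds? Does it touch the place where the step ends?

Energies need a convention: the level is ωB97M-V/def2-TZVP//B3LYP-D3(BJ)/def2-SVP in the gas phase, the energies are given in electronic energy and a barrier is counted from the separated molecules, unless something else is named. The 4-pyridyl member has a barrier of 24.4 kcal/mol in electronic energy above the separated molecules at ωB97M-V/def2-TZVP//B3LYP-D3(BJ)/def2-SVP in the gas phase for the 4-pyridyl member. The 3-furyl member has a barrier of 25.4 kcal/mol in electronic energy above the separated molecules at ωB97M-V/def2-TZVP//B3LYP-D3(BJ)/def2-SVP in the gas phase for the 3-furyl member. What is the effect of the swap, then? The barrier in electronic energy above the separated molecules at ωB97M-V/def2-TZVP//B3LYP-D3(BJ)/def2-SVP in the gas phase of the 3-furyl member lies 1.1 kcal/mol above that of the 4-pyridyl member.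

Now each saddle point. The computed structures have the reacting atoms in a ring of six atoms, exo in each member. Where on the path does each one stand? In the calculation, the transition state is central in both members.

The methylene carbon is attached to C7. The bond to ask about is thus C1-C7, and then C8-O6. How much of its change has each made, and how evenly do the two run? A definition comes in here: by bond order is meant the Wiberg bond order in the IAO basis, at B3LYP-D3(BJ)/def2-SVP. The two members are about the same in the mean share of their change in bond order that the two forming bonds have made, the share of its change in bond order that C1-C7 has made, the share of its change in bond order that C8-O6 has made and the synchronicity, all at the transition state.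

Where does the step end? The products are `C1=CC[C@@H](Cc2ccoc2)OC1` and `C1=CC[C@@H](Cc2ccncc2)OC1`. For this pair, the reaction energy in electronic energy between the separate, relaxed molecules of the two sides at ωB97M-V/def2-TZVP//B3LYP-D3(BJ)/def2-SVP in the gas phase for the 3-furyl member, -27.7 kcal/mol, is higher than that for the 4-pyridyl member, -29.0 kcal/mol.

How far does the barrier comparison hang on the method? For the method behind the geometries, the barrier in electronic energy above the separated molecules at B3LYP-D3(BJ)/def2-SVP in the gas phase for the 3-furyl member, 20.1 kcal/mol, is higher than that for the 4-pyridyl member, 18.5 kcal/mol.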